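The forecaster could see only the drawn structures, the list of bonds that change, and the level and medium of the calculation; the geometry of the saddle point and every energy were hidden from it. The reaction is `CC(C)(C)[CH:5]=[N+:7]=[N-:2].COC(=O)[C:9]#[C:4]C(F)(F)F>>COC(=O)[C:9]1=[C:4](C(F)(F)F)[N:2]=[N:7][C@@H:5]1C(C)(C)C`. As drawn, partner A is `CC(C)(C)[CH:5]=[N+:7]=[N-:2]`, which bears N2, C5 and N7, and partner B is `COC(=O)[C:9]#[C:4]C(F)(F)F`, which bears C4 and C9. Partner A is a chain of three reacting atoms, C5, N7 and N2, with a tert-butyl group on C5. In partner B the triple bond C9-C4 carries the ester group on C9 and the trifluoromethyl group on C4. C5-C9 forms and N2-C4 forms, so a ring of five atoms closes in the product.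

The forecaster reasoned that the two groups on the alkyne should bring down its empty orbital and make it a good match for the diazo carbon. It reasoned that the ester group could take up the electron density pushed in from C5 (a mistaken premise, since the ester does so by conjugation for attack at the far carbon, C4, not at C9), so that the carbon-carbon contact should be the tighter of the two at the saddle point. The terminal nitrogen was thought to be the weaker partner, and the nitrogen-carbon contact was expected to stay clearly longer. The forecaster argued that a step which makes two sigma bonds should release much energy, so that the transition state should come early. For the barrier, the forecaster expected a small electronic part. It expected a penalty in free energy for joining two molecules and some further cost from the tert-butyl group.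

In the optimised saddle point the reacting atoms form a ring of five atoms, and the structure has a single imaginary frequency of 306i cm-1. The carbon-carbon contact appears as a C5-C9 distance of 2.35 Å at the transition state. On that contact, the forecast of 2.25 Å for C5-C9 came out 0.10 Å too short, which counts as a hit. The other closing contact is found as an N2-C4 distance of 2.23 Å. The forecast of 2.55 Å for N2-C4 came out 0.32 Å too long.

How far have the bonds come at this point? A convention is needed here: by bond order is meant the Wiberg bond order in the IAO basis, by charge the IAO charge, at B3LYP-D3(BJ)/def2-SVP. The calculation finds that the bond order of C5-C9 at the transition state, 0.26, and that of N2-C4, 0.26, are about the same. Within the old frameworks it shows C9-C4 with a bond order of 2.45 at the transition state and N7-N2 with a bond order of 2.28. Averaged over the closing pair, the two forming bonds have made 24% of their change in bond order on average. As to where the saddle point lies, the blind forecast that the transition state would be early holds: the saddle point is early.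

The charges tell which way electrons move between the partners: partner A has given up 0.22 e of charge at the transition state. The frontier orbitals give the two possible directions, and the gap from the HOMO of partner A to the LUMO of partner B at B3LYP-D3(BJ)/def2-SVP, 3.6 eV, is smaller than the gap from the HOMO of partner B to the LUMO of partner A at B3LYP-D3(BJ)/def2-SVP, 7.2 eV.

The remaining question is the height of the barrier. For the energies, unless something else is named, an energy here is a free energy (low modes after Grimme, 1 M) at ωB97M-V/def2-TZVP on geometries from B3LYP-D3(BJ)/def2-SVP in the gas phase, and a barrier is counted from the separated molecules. When the electronic barrier is split into its parts, the 13.0 kcal/mol of electronic energy to distort partner A, the 9.6 kcal/mol of electronic energy to distort partner B and the electronic interaction energy of -22.9 kcal/mol between them add up to the barrier of -0.3 kcal/mol in electronic energy above the separated molecules at B3LYP-D3(BJ)/def2-SVP in the gas phase. Across the whole step the computation yields a reaction energy in free energy (low modes after Grimme, 1 M) between the separate, relaxed molecules of the two sides at ωB97M-V/def2-TZVP//B3LYP-D3(BJ)/def2-SVP in the gas phase that comes to -48.1 kcal/mol. The climb to the saddle point is a barrier in free energy (low modes after Grimme, 1 M) above the separated molecules at ωB97M-V/def2-TZVP//B3LYP-D3(BJ)/def2-SVP in the gas phase that comes to 17.6 kcal/mol. Against this value, the blind forecast of 23.0 kcal/mol for the barrier in free energy (low modes after Grimme, 1 M) above the separated molecules at ωB97M-V/def2-TZVP//B3LYP-D3(BJ)/def2-SVP in the gas phase came out 5.4 kcal/mol too high.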